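Let us stand at the reactant end, with both partners still as drawn. On one side we have the ylide `C/[N+:9]([CH2-:5])=[CH:1]\C#N`: N9 carries a methyl group and the formal positive charge, C5 is the methylene end with the formal negative charge, and C1 bears the cyano group. On the other side we have the alkene `CN(C)[CH:2]=[CH2:6]`, where C2 carries the dimethylamino group and C6 is the unsubstituted methylene end. The product is `CN(C)[C@H:2]1[CH2:5][N:9](C)[C@H:1](C#N)[CH2:6]1`, a five-membered ring.

Reading the product against the partners, we see what has to happen. C1-C6 forms, joining the cyano-bearing carbon to the bare alkene end. C5-C2 forms, joining the ylide methylene to the amino-bearing carbon. C6-C2 drops to a single bond, and so does N9-C1. The ring is then made of C1, C6, C2, C5 and N9. The calculated transition state has the exo shape.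

So we write our questions on the board. Where do the atoms of the two new bonds stand near the start of the stretch, and what is the energy there? Where on the path does the transition state lie, and how high is it? Do the two new bonds change together or one after the other? And where do things stand near the product end?

We need two conventions. For the energies: unless something else is named, an energy here is an electronic energy at B3LYP-D3(BJ)/def2-SVP in the gas phase, and a barrier is counted from the complex of the two partners. For the bonds: the bond orders are of Wiberg's kind, in the IAO basis.

Now we walk. We look at the two carbon pairs that are to be joined, C1 with C6 and C5 with C2, and the calculation finds that at 1% of the stretch of the path in which the bonds change the electronic energy at B3LYP-D3(BJ)/def2-SVP in the gas phase is 4.8 kcal/mol above the complex of the two partners, with C1-C6 at 2.81 Å (bond order 0.05), C5-C2 at 2.87 Å (0.05).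

Next on the walk is the top of the profile, so we ask where it sits. In the calculation, the transition state lies at 45% of the stretch of the path in which the bonds change. What do the two carbon pairs look like at that place? There, at 45% of the stretch of the path in which the bonds change the electronic energy at B3LYP-D3(BJ)/def2-SVP in the gas phase is 12.3 kcal/mol above the complex of the two partners, with C1-C6 at 2.30 Å (bond order 0.33), C5-C2 at 2.36 Å (0.32). By the measure of bond change, judged by how far the bond changes have come, the transition state is early.

How high is it? The path's own summit corresponds to a barrier of 12.3 kcal/mol in electronic energy above the complex of the two partners at B3LYP-D3(BJ)/def2-SVP in the gas phase. A single-point energy on the same geometry gives a barrier of 13.2 kcal/mol in electronic energy above the complex of the two partners at ωB97M-V/def2-TZVP//B3LYP-D3(BJ)/def2-SVP in the gas phase.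

Now the question of order. The two ends of each partner bear different groups, as we drew them, and we want to know what the two new bonds do relative to each other. At the summit itself, C5-C2 and C1-C6 are about equally far along at the transition state. Over the whole walk, along the path C1-C6 and C5-C2 change together, and along the path the bonds change in one stage.

What remains is the product end. We look once again at the same two carbon pairs, now as ring bonds, and the computed path shows that at 98% of the stretch of the path in which the bonds change the electronic energy at B3LYP-D3(BJ)/def2-SVP in the gas phase is 25.3 kcal/mol below the complex of the two partners, with C1-C6 at 1.70 Å (bond order 0.90), C5-C2 at 1.72 Å (0.89).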